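What sits on the atoms that react? The methoxy member is drawn as `CO[C:7]([C:9](C)=[CH2:2])=[CH2:1].FC[CH:6]=[O:8]>>CO[C:7]1=[C:9](C)[CH2:2][O:8][C@H:6](CF)[CH2:1]1` and the chloro member as `C[C:9](=[CH2:2])[C:7](Cl)=[CH2:1].FC[CH:6]=[O:8]>>C[C:9]1=[C:7](Cl)[CH2:1][C@@H:6](CF)[O:8][CH2:2]1`. In both, C1 and C2 are the methylene ends of the diene, C9 carries a methyl group, and the aldehyde carbon C6 carries a fluoromethyl group. Two bonds form, C1-C6 and C2-O8, and a six-membered ring closes. C7-C9 rises to a double bond, and C1-C7, C2-C9 and C6-O8 drop to single bonds. The one change is the group on C7. That atom stands in neither new bond, and it is joined directly to C1, which stands in one of them.

What should this change do to the barrier? The forecaster reasoned that the fluoromethyl group would make the aldehyde the electron-poor partner. It reasoned that the barrier would depend on how readily the diene could give up density at C1. The forecaster argued that a methoxy group would push density through C7 onto C1 and would stabilise cationic character at C7. The forecaster judged that a chloro group would be a weak lone-pair donor that would also withdraw density. The forecaster expected the methoxy member to have the lower barrier, and it guessed a size for the gap.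

The setting, unless another is named: electronic energy, ωB97M-V/def2-TZVP//B3LYP-D3(BJ)/def2-SVP, the gas phase, with a barrier measured from the separated molecules. The blind forecast that the methoxy member would have the lower barrier holds: the barrier in electronic energy above the separated molecules at ωB97M-V/def2-TZVP//B3LYP-D3(BJ)/def2-SVP in the gas phase for the chloro member, 21.3 kcal/mol, is higher than that for the methoxy member, 18.3 kcal/mol. On the size of the gap, the blind forecast of 5.0 kcal/mol for the gap by which the methoxy member would lie below the other, both barriers taken in electronic energy above the separated molecules at ωB97M-V/def2-TZVP//B3LYP-D3(BJ)/def2-SVP in the gas phase, came out 2.0 kcal/mol too large, which counts as a hit. Between the two members, the barrier in electronic energy above the separated molecules at ωB97M-V/def2-TZVP//B3LYP-D3(BJ)/def2-SVP in the gas phase of the chloro member lies 3.0 kcal/mol above that of the methoxy member.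

An energy gap leaves open what happens inside each transition state, and that has to be examined next. The bond orders are of Wiberg's kind, in the IAO basis and the charges are IAO charges, at B3LYP-D3(BJ)/def2-SVP. The group stands next to C1. The next bond to ask about is C1-C6, set against C2-O8. C1-C6 is further along than C2-O8 at the transition state of the methoxy member, and C1-C6 is further along than C2-O8 at the transition state of the chloro member. How evenly do the two bonds change? The synchronicity at the transition state of the chloro member, 0.81, is larger than that at the transition state of the methoxy member, 0.63. Each further measure has to be checked on its own. The two members are about the same in the mean share of their change in bond order that the two forming bonds have made, the charge on C2 and the charge on C6, all at the transition state.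

Where does the step end? The reaction energy in electronic energy between the separate, relaxed molecules of the two sides at ωB97M-V/def2-TZVP//B3LYP-D3(BJ)/def2-SVP in the gas phase for the methoxy member, -26.9 kcal/mol, is higher than that for the chloro member, -32.4 kcal/mol. One check remains: what the method used for the geometries gives for the two barriers. The barrier in electronic energy above the separated molecules at B3LYP-D3(BJ)/def2-SVP in the gas phase for the methoxy member, 10.7 kcal/mol, is lower than that for the chloro member, 14.4 kcal/mol.

What charge sits on the remaining reacting atoms? At C1, the charge on C1 at the transition state of the chloro member, -0.30 e, is more positive than that at the transition state of the methoxy member, -0.34 e. At O8, the charge on O8 at the transition state of the methoxy member, -0.51 e, is more negative than that at the transition state of the chloro member, -0.46 e. Does the charge on O8 at the transition state go along with the barrier in this pair?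

In this pair the lower barrier in electronic energy above the separated molecules at ωB97M-V/def2-TZVP//B3LYP-D3(BJ)/def2-SVP in the gas phase goes with the more negative charge on O8 at the transition state.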